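`C[C:3]1=[C:6](c2ncco2)[CH2:8][S:4](=O)(=O)[CH2:7]1`

A: On C3 sits a methyl group, on C6 an oxazolyl group, and the two ring carbons C3 and C6 share the double bond. S4 carries two oxygens and is flanked by the methylene carbons C7 and C8, with C7 joined to C3 and C8 joined to C6.

B: And the whole molecule?

A: `C[C:3]1=[C:6](c2ncco2)[CH2:8][S:4](=O)(=O)[CH2:7]1` is a five-membered ring, and it ends as the diene `C=C(C)C(=C)c1ncco1` plus sulfur dioxide, `O=S=O`.

B: Which bonds have to change for that?

A: C7-S4 and C8-S4 break. C8-C6 and C3-C7 each rise to a double bond, and C6-C3 drops to a single bond.

B: What would one expect from the structures alone? Start with the shape of the path.

A: The forecaster reasoned that a species with one carbon-sulfur bond broken would lie far above a path that breaks both bonds in a single event, so it expected one stage.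

B: And the height?

A: The barrier of this kind of extrusion should stay largely intact. Conjugation with the oxazolyl group should trim it a little.

B: Where would the transition state sit?

A: The forecaster assumed that the separated products would lie above the reactant in electronic energy, which should push the transition state past the midpoint. It judged the transition state central all the same, since the carbon-sulfur bonds there should be stretched but still short of dissociation.

B: Would one of the two bonds to sulfur go ahead of the other?

A: The forecaster reasoned that loss of C7-S4 ahead of C8-S4 would spread allylic character over C7, C3 and C6, with the oxazolyl group at an allylic end where it should delocalize best. The opposite sequence would put that group on the central allylic carbon, which should help less. So it expected C7-S4 to change slightly before C8-S4.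

B: Then let us walk the path. What do we watch?

A: Each point has a length and a bond order for both bonds to sulfur, and the bond orders are of Wiberg's kind, in the IAO basis. For the energies, barriers are counted from the minimum at the reactant end of the path; unless something else is named they are given in electronic energy, in the gas phase, at B3LYP-D3(BJ)/def2-SVP.

B: Take a point on the ascent.

A: Look at the two bonds to S4 there. 24% into the stretch of the path in which the bonds change, the electronic energy at B3LYP-D3(BJ)/def2-SVP in the gas phase stands at 14.4 kcal/mol above the minimum at the reactant end of the path; C8-S4 is 1.91 Å long (bond order 0.67), C7-S4 is 2.13 Å long (0.54).

B: Where does the transition state lie?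

A: The transition state lies at 53% of the stretch of the path in which the bonds change. The blind forecast that the transition state would be central holds: judged by how far the bond changes have come, the transition state is central.

B: How high is that saddle point?

A: The calculation finds a barrier in electronic energy above the minimum at the reactant end of the path at B3LYP-D3(BJ)/def2-SVP in the gas phase that comes to 22.1 kcal/mol. Beside it stands a barrier in electronic energy above the minimum at the reactant end of the path at ωB97M-V/def2-TZVP//B3LYP-D3(BJ)/def2-SVP in the gas phase that comes to 36.9 kcal/mol. As for the height, the blind forecast of 33.0 kcal/mol for the barrier in electronic energy above the minimum at the reactant end of the path at B3LYP-D3(BJ)/def2-SVP in the gas phase was 10.9 kcal/mol too high.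

B: How do the two bonds to sulfur run against each other?

A: C7-S4 is half changed at 41% of the stretch of the path in which the bonds change, and C8-S4 is half changed at 57% of that stretch. The blind forecast that C7-S4 would change before C8-S4 along the path has the numbers leaning its way: they put C7-S4 ahead, though not by enough on every measure for a firm call.

B: How many stages does the path have?

A: The forecast that the path would run in one stage holds: the path runs in one stage.

B: What is left of the bonds to S4 at the far end of the stretch?

A: 100% into the stretch of the path in which the bonds change, the electronic energy at B3LYP-D3(BJ)/def2-SVP in the gas phase stands at 12.3 kcal/mol above the minimum at the reactant end of the path; C8-S4 is 2.73 Å long (bond order 0.09), C7-S4 is 2.99 Å long (0.03).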